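The bonds to be made and broken carry their atom labels in the reaction as drawn: `N/[CH:6]=[C:3](/O)C[C:9](=O)[OH:4]>>N[CH:6]([OH:4])[C:3]1(O)C[C:9]1=O`. What changes in this step is this: a carbon-carbon bond forms, a carbon-oxygen bond forms, a carbon-oxygen bond breaks and a carbon-carbon double bond becomes a single bond; the class of this step holds steps that start from one molecule, taken from a public data set and computed anew, that share one pattern of such changes with it. For the class it counts which bonds change and which of them share an atom, nothing else in the molecule; no member has more than 10 non-hydrogen atoms.

The reactant is an open-chain carboxylic acid with a carbon-carbon double bond between C6 and C3. C6 bears an amino group and one hydrogen. C3 bears a hydroxyl group and a methylene carbon, and that methylene carbon links C3 to C9, the carbon of the acid group. C9 holds a carbonyl oxygen and the hydroxyl oxygen O4. Four bonds change in this one step. C9-C3 forms, joining the acid carbon to the hydroxyl-bearing carbon of the double bond. C9-O4 breaks, and C6-O4 forms, which gives O4 a new carbon partner. C3-C6 drops to a single bond. At the saddle point the reacting atoms C3, C6, O4 and C9 form a ring of four atoms. The product is a cyclopropanone, and its new three-membered ring consists of C3, the methylene carbon and C9. In it, C9 is the ketone carbon, and C3 bears its hydroxyl group and C6 as a side chain. C6 now bears the amino group, the hydroxyl group of O4 and one hydrogen.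

Measured from the minimum at the reactant end of the path, the two barriers share one level, B3LYP-D3(BJ)/def2-SVP in the gas phase, which also gave geometries and harmonic frequencies; in this class one molecule passes through the saddle point. Vibrations keep half a quantum each even at absolute zero: the zero-point energy; its change on the way to the saddle point goes into the barrier. With zero-point energy the barrier of this step reads 79.3 kcal/mol, in electronic energy 81.3 kcal/mol: they differ by the correction, -2.0 kcal/mol. Over 120 counted steps of the class: a median correction of -2.5 kcal/mol, -3.4 kcal/mol to -1.7 kcal/mol for four in five; this step's correction lies inside that range. A margin of 0.9 kcal/mol around the electronic barrier less 2.5 kcal/mol took in at least four in five of these steps: keep it for a further step. For this step the median correction gives 78.8 kcal/mol, the computed barrier 79.3 kcal/mol: a gap of 0.5 kcal/mol, inside the margin.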